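I start with the drawing: `c1cc([C@H:5]2[CH:2]=[CH:8][O:6]2)ccn1>>c1cc(/[CH:5]=[CH:2]/[CH:8]=[O:6])ccn1`. The ring on the left has four atoms: O6, C5, C2 and C8. C5 carries a hydrogen and the pyridine ring. O6 is bonded to C5 and to C8. C2 and C8 share the ring's double bond, and each of them carries one hydrogen. On the right the four-membered ring is gone, and an open chain runs from the pyridine ring through C5, C2 and C8 to O6. As drawn, from left to right, this step is a four-electron ring opening of a 2H-oxete.

What must change? O6-C5 breaks. O6-C8 rises to a double bond. C2-C5 rises to a double bond. C8-C2 drops to a single bond.

I have the saddle point and the minima on both sides as optimised at B3LYP-D3(BJ)/def2-SVP. Every other level is a single point on those geometries. How high is the barrier at the level of the geometries? What do the other levels give for this saddle point? And what reaction energy goes with each?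

The level is B3LYP-D3(BJ)/def2-SVP in the gas phase and the energies are given in electronic energy, unless something else is named; a barrier is counted from the reactant at its lowest located minimum. For the step as drawn, the calculation gives a barrier of 18.9 kcal/mol in electronic energy above the reactant at its lowest located minimum at B3LYP-D3(BJ)/def2-SVP in the gas phase.

Now the other levels, one at a time. I start with a barrier of 17.9 kcal/mol in electronic energy above the reactant at its lowest located minimum at B3LYP/6-31G(d)//B3LYP-D3(BJ)/def2-SVP in the gas phase. Then comes a barrier of 21.2 kcal/mol in electronic energy above the reactant at its lowest located minimum at PBE0-D3(BJ)/def2-TZVP//B3LYP-D3(BJ)/def2-SVP in the gas phase. I write down a barrier of 25.5 kcal/mol in electronic energy above the reactant at its lowest located minimum at M06-2X/6-311+G(d,p)//B3LYP-D3(BJ)/def2-SVP in the gas phase. Beside it stands a barrier of 25.6 kcal/mol in electronic energy above the reactant at its lowest located minimum at M06-2X/def2-TZVP//B3LYP-D3(BJ)/def2-SVP in the gas phase. The remaining single point yields a barrier of 24.7 kcal/mol in electronic energy above the reactant at its lowest located minimum at ωB97X-D/def2-SVP//B3LYP-D3(BJ)/def2-SVP in the gas phase.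

The two sides of the step are next, in the same order. I begin with a -33.0 kcal/mol reaction energy in electronic energy between the separate, relaxed molecules of the two sides at B3LYP-D3(BJ)/def2-SVP in the gas phase. Then I note a -33.5 kcal/mol reaction energy in electronic energy between the separate, relaxed molecules of the two sides at B3LYP/6-31G(d)//B3LYP-D3(BJ)/def2-SVP in the gas phase. After that comes a -28.7 kcal/mol reaction energy in electronic energy between the separate, relaxed molecules of the two sides at PBE0-D3(BJ)/def2-TZVP//B3LYP-D3(BJ)/def2-SVP in the gas phase. I write down a -28.3 kcal/mol reaction energy in electronic energy between the separate, relaxed molecules of the two sides at M06-2X/6-311+G(d,p)//B3LYP-D3(BJ)/def2-SVP in the gas phase. Beside it stands a -28.0 kcal/mol reaction energy in electronic energy between the separate, relaxed molecules of the two sides at M06-2X/def2-TZVP//B3LYP-D3(BJ)/def2-SVP in the gas phase. The remaining single point yields a -27.9 kcal/mol reaction energy in electronic energy between the separate, relaxed molecules of the two sides at ωB97X-D/def2-SVP//B3LYP-D3(BJ)/def2-SVP in the gas phase.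

Now the shifts of the barrier, again in that order. Set against B3LYP-D3(BJ)/def2-SVP, PBE0-D3(BJ)/def2-TZVP//B3LYP-D3(BJ)/def2-SVP raises the barrier, counted from the reactant at its lowest located minimum, by 2.3 kcal/mol, both in electronic energy in the gas phase. Next, set against B3LYP-D3(BJ)/def2-SVP, M06-2X/6-311+G(d,p)//B3LYP-D3(BJ)/def2-SVP raises the barrier, counted from the reactant at its lowest located minimum, by 6.5 kcal/mol, both in electronic energy in the gas phase. Then, set against B3LYP-D3(BJ)/def2-SVP, M06-2X/def2-TZVP//B3LYP-D3(BJ)/def2-SVP raises the barrier, counted from the reactant at its lowest located minimum, by 6.7 kcal/mol, both in electronic energy in the gas phase. Finally, set against B3LYP-D3(BJ)/def2-SVP, ωB97X-D/def2-SVP//B3LYP-D3(BJ)/def2-SVP raises the barrier, counted from the reactant at its lowest located minimum, by 5.7 kcal/mol, both in electronic energy in the gas phase.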